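`C[C@H:6]([O:7][CH:2]=O)[NH2:8]`

Look at the ring in which the bonds change: C2, O7, C6 and N8. At the saddle point these reacting atoms form a ring of four atoms, and every bond of this step lies in it. The starting molecule is `C[C@H:6]([O:7][CH:2]=O)[NH2:8]`. What can you read off the drawing? C6 carries a methyl group, the amino nitrogen N8 and the oxygen O7. O7 leads on to the formyl carbon C2.

Now follow the ring round. N8-C2 forms. C2-O7 breaks. C6-N8 breaks. C6-O7 rises to a double bond. What is left when that is done? Two molecules: `C[CH:6]=[O:7]`, which keeps C6 and O7, and `O=[CH:2][NH2:8]`, which keeps C2 and N8. The formyl group has passed from oxygen to nitrogen, and the molecule has come apart in the same step.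

The saddle point and the minima on both sides of it were optimised at B3LYP-D3(BJ)/def2-SVP. Every other level you meet today is a single point on those geometries. That leaves you with questions. How high is the barrier of this step? How does the number differ when another level is applied? Before any energy, note the convention: barriers are counted from the minimum at the reactant end of the path; unless something else is named they are given in electronic energy, in the gas phase, at B3LYP-D3(BJ)/def2-SVP.

Take the shifts one level at a time, beginning with the level that shares the basis set of the geometry's own. Set against B3LYP-D3(BJ)/def2-SVP, B3LYP/def2-SVP//B3LYP-D3(BJ)/def2-SVP moves the barrier, counted from the minimum at the reactant end of the path, by 0.4 kcal/mol, which counts as about the same, both in electronic energy in the gas phase. What about the second level on your page? Set against B3LYP-D3(BJ)/def2-SVP, M06-2X/def2-TZVP//B3LYP-D3(BJ)/def2-SVP raises the barrier, counted from the minimum at the reactant end of the path, by 2.1 kcal/mol, both in electronic energy in the gas phase. And the third? Set against B3LYP-D3(BJ)/def2-SVP, ωB97M-V/def2-TZVP//B3LYP-D3(BJ)/def2-SVP moves the barrier, counted from the minimum at the reactant end of the path, by 0.3 kcal/mol, which counts as about the same, both in electronic energy in the gas phase.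

Now you are ready for the barriers themselves, in the same order of levels. For this four-membered saddle point, on the geometries optimised at B3LYP-D3(BJ)/def2-SVP, the saddle point's and those of the minima on both sides, the barrier in electronic energy above the minimum at the reactant end of the path in the gas phase comes to 46.6 kcal/mol at B3LYP-D3(BJ)/def2-SVP, 46.9 kcal/mol at B3LYP/def2-SVP, 48.7 kcal/mol at M06-2X/def2-TZVP and 46.8 kcal/mol at ωB97M-V/def2-TZVP.

One thing remains open: where do the two products lie relative to the starting molecule? Here again you go level by level. For the geometry's own level the calculation finds a 3.0 kcal/mol reaction energy in electronic energy between the minima at the two ends of the path at B3LYP-D3(BJ)/def2-SVP in the gas phase. Next in line comes a 1.3 kcal/mol reaction energy in electronic energy between the minima at the two ends of the path at B3LYP/def2-SVP//B3LYP-D3(BJ)/def2-SVP in the gas phase. The third entry for your notes is a 6.7 kcal/mol reaction energy in electronic energy between the minima at the two ends of the path at M06-2X/def2-TZVP//B3LYP-D3(BJ)/def2-SVP in the gas phase. The series closes with a 4.7 kcal/mol reaction energy in electronic energy between the minima at the two ends of the path at ωB97M-V/def2-TZVP//B3LYP-D3(BJ)/def2-SVP in the gas phase.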